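`CC[C@@]1(C=O)C[C@@H:7]2[C:6](=O)[O:5][C@H:9]1[CH:2]=[CH:4]2>>O=[C:6]=[O:5].CC[C@@]1(C=O)C[CH:7]=[CH:4][CH:2]=[CH:9]1`

`O=C[C@@]1(Br)C[C@H:7]2[C:6](=O)[O:5][C@@H:9]1[CH:2]=[CH:4]2>>O=[C:6]=[O:5].O=C[C@@]1(Br)C[CH:7]=[CH:4][CH:2]=[CH:9]1`

The pair shown is made of two reactions of a single class: each time, from left to right as drawn, a retro-Diels-Alder loss of carbon dioxide from the bicyclic adduct of a 2-pyrone and an alkene.

The ethyl member and the bromo member share one skeleton and one set of reacting atoms, and a formyl group stands on the same ring carbon in each. The left-hand side of each reaction is a single bicyclic molecule: C7 and C9 are its bridgeheads, joined by three bridges, one through C6 and O5, one through C4 and C2, and one through a methylene carbon and a quaternary carbon. The right-hand side is two molecules: carbon dioxide, built from C6, O5 and the carbonyl oxygen on C6, and a cyclohexadiene ring. C7-C6 breaks, and C9-O5 breaks. C7-C4 rises to a double bond, C2-C9 rises to a double bond, and O5-C6 rises to a double bond, while C4-C2 drops to a single bond. The one group that is changed stands on the quaternary carbon: an ethyl group in the ethyl member, a bromine atom in the bromo member. That carbon is bonded to C9 on both sides of each reaction, so the group sits next to an atom whose bonds change. The methylene carbon separates the quaternary carbon from C7.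

The level B3LYP-D3(BJ)/def2-SVP and electronic energy are common to the four reaction energies; the four numbers rest on the structures optimised in the gas phase; one definition serves both members: right-hand side less left-hand side, taken between the separate, relaxed molecules of the two sides; which member has the lower, that is the more negative, reaction energy is said only for differences above 1.0 kcal/mol.

The ethyl member's reaction energy in the gas phase amounts to -3.5 kcal/mol, the bromo member's to -8.5 kcal/mol: the bromo member is lower in reaction energy by 5.0 kcal/mol.

In a conductor-like polarizable continuum model of toluene, -1.6 kcal/mol is computed as the reaction energy of the ethyl member, -7.5 kcal/mol as that of the bromo member; the two differ by 5.9 kcal/mol, with the bromo member the lower.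

The difference, the bromo member's reaction energy less the ethyl member's, is itself a reaction energy: that of a formal exchange, the bromo member's reaction run forwards and the ethyl member's run backwards.

As the medium changes, the ethyl member's reaction energy shifts by +1.9 kcal/mol, the bromo member's by +1.0 kcal/mol; that takes the difference from -5.0 kcal/mol to -5.9 kcal/mol: a change of 0.9 kcal/mol.

The count for this class covers 107 pairs built from 109 reactions: the median shift of a reaction energy is 1.9 kcal/mol in size, the median change of a difference 0.3 kcal/mol; eight in ten differences change by 0.5 kcal/mol or less; a lower member can be named in the gas phase in 50 pairs: in the conductor-like model of toluene the same member is lower in 45, the other in none, and the call is too close in 5; this pair was itself counted for the class.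

Given a further pair from this class, take the difference in the conductor-like model of toluene to be its value in the gas phase: within 0.5 kcal/mol of that value eight times out of ten; the lower member stays the lower in 45 of 50 pairs that can be ranked; single reaction energies are shifted at least twice as much, 1.9 kcal/mol against 0.3 kcal/mol in the median; the counts compare one setting with the other and give no verdict on the continuum model.

This pair: a change of 0.9 kcal/mol in the difference, outside the 0.5 kcal/mol that covers eight pairs in ten; in the gas phase as in the conductor-like model of toluene, the lower reaction energy belongs to the bromo member.

How often such an estimate holds was counted on some computed cases of the class; for further cases it may hold less often.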